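`Br[C:9]#[N+:4][O-:6].O=C[C:7](Cl)=[CH2:8]`

Start with what the drawing demands. Two bonds form: C9-C7 forms between the carbon that carries bromine and the carbon that carries chlorine and the aldehyde group, and O6-C8 forms between the oxide oxygen and the methylene end. The two molecules are `Br[C:9]#[N+:4][O-:6]` and `O=C[C:7](Cl)=[CH2:8]`, and joining them at both ends gives `O=C[C@:7]1(Cl)[C:9](Br)=[N:4][O:6][CH2:8]1`. In the product C9, N4, O6, C8 and C7 make up a ring of five atoms. As drawn, C9-N4 drops to a double bond and C7-C8 drops to a single bond. At the saddle point the reacting atoms likewise form a ring of five atoms, with the aldehyde carbonyl group s-cis to the reacting C7-C8 double bond.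

How high is the climb to that saddle point? The question is incomplete until one knows which energy is meant and from where it is counted. The convention comes first: what follows is electronic energy at ωB97M-V/def2-TZVP on geometries from B3LYP-D3(BJ)/def2-SVP in the gas phase wherever nothing else is named, with each barrier counted from the separated molecules. In that convention the calculation finds a barrier of 10.9 kcal/mol in electronic energy above the separated molecules at ωB97M-V/def2-TZVP//B3LYP-D3(BJ)/def2-SVP in the gas phase.

Is that the only number this saddle point can carry? What does the zero-point energy of the vibrations do to it? As computed, going from electronic energy to electronic energy with zero-point energy at B3LYP-D3(BJ)/def2-SVP in the gas phase moves the barrier, counted from the separated molecules, by 0.6 kcal/mol, which counts as about the same. With that correction the saddle point stands at a barrier of 11.5 kcal/mol in electronic energy with zero-point energy above the separated molecules at ωB97M-V/def2-TZVP//B3LYP-D3(BJ)/def2-SVP in the gas phase.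

What does the thermal correction to enthalpy bring? Here going from electronic energy to enthalpy at B3LYP-D3(BJ)/def2-SVP in the gas phase moves the barrier, counted from the separated molecules, by 0.2 kcal/mol, which counts as about the same. The outcome is a barrier of 10.7 kcal/mol in enthalpy above the separated molecules at ωB97M-V/def2-TZVP//B3LYP-D3(BJ)/def2-SVP in the gas phase.

Two molecules become one species at the saddle point. How does the free energy treat that? In the calculation, going from electronic energy to free energy (harmonic, 1 atm) at B3LYP-D3(BJ)/def2-SVP in the gas phase raises the barrier, counted from the separated molecules, by 12.8 kcal/mol. The same saddle point now carries a barrier of 23.6 kcal/mol in free energy (harmonic, 1 atm) above the separated molecules at ωB97M-V/def2-TZVP//B3LYP-D3(BJ)/def2-SVP in the gas phase.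

A sceptic asks next about the standard state. What happens to the free energy when the reference is changed? For this step going from electronic energy to free energy (harmonic, 1 M) at B3LYP-D3(BJ)/def2-SVP in the gas phase raises the barrier, counted from the separated molecules, by 10.9 kcal/mol. That yields a barrier of 21.7 kcal/mol in free energy (harmonic, 1 M) above the separated molecules at ωB97M-V/def2-TZVP//B3LYP-D3(BJ)/def2-SVP in the gas phase.

One matter remains: how far can the harmonic entropy of very soft vibrations be trusted? The treatment after Grimme places the entropy of each vibration between that of a harmonic oscillator and that of a free rotor, closer to the rotor the softer the vibration is, while zero-point energy and enthalpy stay harmonic. With it, going from electronic energy to free energy (low modes after Grimme, 1 atm) at B3LYP-D3(BJ)/def2-SVP in the gas phase raises the barrier, counted from the separated molecules, by 12.8 kcal/mol. At the other standard state the treated value is a barrier of 21.8 kcal/mol in free energy (low modes after Grimme, 1 M) above the separated molecules at ωB97M-V/def2-TZVP//B3LYP-D3(BJ)/def2-SVP in the gas phase. The last quotation for this one saddle point is a barrier of 23.7 kcal/mol in free energy (low modes after Grimme, 1 atm) above the separated molecules at ωB97M-V/def2-TZVP//B3LYP-D3(BJ)/def2-SVP in the gas phase.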